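What do I quote as the barrier of `[CH:3]#[N+:5][S-:6].C[N:2]=[CH2:8]>>C[N:2]1[S:6][N:5]=[CH:3][CH2:8]1`, when one saddle point seems to carry several numbers?

Start with the bonds that have to be made, C3-C8 and S6-N2. Those are the two new bonds, and neither of them exists in the separated molecules. C8-N2 drops to a single bond. C3-N5 is drawn triple on the left and double on the right. Now look at the atoms involved. In the first partner, C3 carries one hydrogen, N5 carries the positive formal charge and S6 the negative one. In the second partner, N2 bears the methyl group and C8 is a methylene end. The product `CN1CC=NS1` is a ring of five atoms: one sulfur, two nitrogens and two carbons.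

As drawn, from left to right, this step is a 1,3-dipolar cycloaddition of a nitrile sulfide to an imine. This way round is computed here as a rival to the other one; whether partners of these two kinds take it in an experiment is not said here.

That gives us three questions to ask. How high does the saddle point stand above the two molecules at infinite separation? Does that height stay the same when we keep the structures and change the way the energy is evaluated? And where does the path end?

Every barrier needs its terms stated: unless something else is named, an energy here is an electronic energy at ωB97M-V/def2-TZVP on geometries from B3LYP-D3(BJ)/def2-SVP in the gas phase, and a barrier is counted from the separated molecules. On those terms the calculation arrives at a 15.7 kcal/mol barrier in electronic energy above the separated molecules at ωB97M-V/def2-TZVP//B3LYP-D3(BJ)/def2-SVP in the gas phase.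

Now hold the structures still and vary only the method applied to them. With the saddle point and the minima on both sides kept as optimised at B3LYP-D3(BJ)/def2-SVP, the barrier in electronic energy above the separated molecules in the gas phase comes to 10.0 kcal/mol at B3LYP-D3(BJ)/def2-SVP, 9.1 kcal/mol at PBE0-D3(BJ)/def2-SVP, 16.0 kcal/mol at ωB97X-D/6-311+G(d,p), 16.5 kcal/mol at ωB97X-D/def2-TZVP and 15.7 kcal/mol at ωB97M-V/def2-TZVP.

Each of these can be compared with the level that produced the geometries, one at a time. Set against B3LYP-D3(BJ)/def2-SVP, PBE0-D3(BJ)/def2-SVP//B3LYP-D3(BJ)/def2-SVP moves the barrier, counted from the separated molecules, by 0.9 kcal/mol, which counts as about the same, both in electronic energy in the gas phase. Next in line, set against B3LYP-D3(BJ)/def2-SVP, ωB97X-D/6-311+G(d,p)//B3LYP-D3(BJ)/def2-SVP raises the barrier, counted from the separated molecules, by 6.0 kcal/mol, both in electronic energy in the gas phase. The remaining comparison runs the same way: set against B3LYP-D3(BJ)/def2-SVP, ωB97X-D/def2-TZVP//B3LYP-D3(BJ)/def2-SVP raises the barrier, counted from the separated molecules, by 6.5 kcal/mol, both in electronic energy in the gas phase. All of these figures belong to one and the same saddle point, and each one travels with the name of its level.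

That leaves the end of the path, the five-membered ring. The step shows a -29.2 kcal/mol reaction energy in electronic energy between the minima at the two ends of the path at B3LYP-D3(BJ)/def2-SVP in the gas phase. It also shows a -39.4 kcal/mol reaction energy in electronic energy between the minima at the two ends of the path at ωB97M-V/def2-TZVP//B3LYP-D3(BJ)/def2-SVP in the gas phase.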